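Let us put the two reactions on the board and read them. The three-atom partner is the same in both: `[CH2:5]=[NH+:1][CH2-:7]`, a chain of C5, N1 and C7. The other partner is a cyclohexene ring, `FC(F)(F)C1=CCCCC1` in the trifluoromethyl member and `N#CCC1=CCCCC1` in the cyanomethyl member. Here is the first of the two with its reacting atoms labelled: `[CH2:5]=[NH+:1][CH2-:7].FC(F)(F)[C:6]1=[CH:3]CCCC1>>FC(F)(F)[C@:6]12CCCC[C@H:3]1[CH2:7][NH:1][CH2:5]2`. We see that C5-C6 forms and C7-C3 forms, and the new ring holds five atoms: C5, N1, C7, C3 and C6. C3 carries a hydrogen and no group.

The one change we make sits on C6, an atom that gains a bond. In the trifluoromethyl member the group is bonded to C6 through its own carbon, with three fluorines on that carbon. In the cyanomethyl member a methylene is bonded to C6, and the cyano group hangs on that methylene.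

Before any number, we take up a forecast made from the structures alone. The forecaster reasoned that the alkene would be the acceptor here, so anything pulling electron density out of the double bond should lower the barrier. It reasoned that the trifluoromethyl group would pull strongly from its seat directly on C6. The forecaster thought the cyanomethyl group would behave close to a plain alkyl group, with its cyano unit held off by the methylene. The forecaster expected the two groups to ask for similar room at C6, and it judged that this would offset the trifluoromethyl group's pull only in part. The forecaster concluded that the trifluoromethyl member would have the lower barrier.

The setting, unless another is named: electronic energy, ωB97M-V/def2-TZVP//B3LYP-D3(BJ)/def2-SVP, the gas phase, with a barrier measured from the separated molecules. The blind forecast that the trifluoromethyl member would have the lower barrier holds: the barrier in electronic energy above the separated molecules at ωB97M-V/def2-TZVP//B3LYP-D3(BJ)/def2-SVP in the gas phase for the cyanomethyl member, 0.0 kcal/mol, is higher than that for the trifluoromethyl member, -1.1 kcal/mol. As to the size of the gap, the blind forecast of 2.0 kcal/mol for the gap by which the trifluoromethyl member would lie below the other, both barriers taken in electronic energy above the separated molecules at ωB97M-V/def2-TZVP//B3LYP-D3(BJ)/def2-SVP in the gas phase, came out 0.9 kcal/mol too large, which counts as a hit. Read from one member to the other, the barrier in electronic energy above the separated molecules at ωB97M-V/def2-TZVP//B3LYP-D3(BJ)/def2-SVP in the gas phase of the cyanomethyl member lies 1.1 kcal/mol above that of the trifluoromethyl member.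

Now we look at the two transition states, and for that we need a convention: bond orders are Wiberg bond orders in the IAO basis and charges are IAO charges, at B3LYP-D3(BJ)/def2-SVP. On position along the path, the transition state is early in both members.

The group stands on C6. The bond we ask about now is C5-C6. The share of its change in bond order that C5-C6 has made at the transition state of the cyanomethyl member, 27%, is larger than that at the transition state of the trifluoromethyl member, 20%. Now we walk across to C7-C3, the other new bond, and we take the charge on C5 with it. The two members are about the same in the share of its change in bond order that C7-C3 has made and the charge on C5, all at the transition state. Within the cyanomethyl member alone, C5-C6 and C7-C3 are about equally far along at the transition state of the cyanomethyl member. As for where the step ends, the reaction energy in electronic energy between the separate, relaxed molecules of the two sides at ωB97M-V/def2-TZVP//B3LYP-D3(BJ)/def2-SVP in the gas phase for the trifluoromethyl member, -71.9 kcal/mol, and that for the cyanomethyl member, -71.5 kcal/mol, are about the same.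

What remains on our board are the charges on the other reacting carbons, and we start at C6, where the group stands. The charge on C6 at the transition state of the cyanomethyl member, -0.02 e, is more positive than that at the transition state of the trifluoromethyl member, -0.11 e. We move to C7 in the three-atom partner. The charge on C7 at the transition state of the trifluoromethyl member, -0.30 e, is more negative than that at the transition state of the cyanomethyl member, -0.27 e. That leaves C3, at the other end of the double bond. The charge on C3 at the transition state of the trifluoromethyl member, -0.14 e, is more positive than that at the transition state of the cyanomethyl member, -0.19 e. Does the charge on C3 go along with the barrier here?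

In this pair the lower barrier in electronic energy above the separated molecules at ωB97M-V/def2-TZVP//B3LYP-D3(BJ)/def2-SVP in the gas phase goes with the less negative charge on C3 at the transition state.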